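`[H]/N=C(\N)N[C:3](=C)[C:2]#[N:6]`

C3-N6 has to be made and C3-C2 has to be broken in `[H]/N=C(\N)N[C:3](=C)[C:2]#[N:6]>>[H]/N=C(\N)N[C:3](=C)[N+:6]#[C-:2]`. The steps of one class all share one pattern of changing bonds between the same elements; in this step a carbon-nitrogen bond forms and a carbon-carbon bond breaks; the members are steps that start from one molecule, taken from two public data sets and computed anew. For the class it counts which bonds change and which of them share an atom, nothing else in the molecule; no member has more than 10 non-hydrogen atoms.

The reactant is a small open-chain nitrile with a guanidine attached to its vinyl carbon. That vinyl carbon is C3, and it has three partners: a methylene end through a double bond, a nitrogen of the guanidine through a single bond, and C2 through a single bond. C2 is the carbon of the cyano group, tied to C3 on one side and by a triple bond to N6 on the other. N6 is a terminal atom and bears no formal charge. The guanidine is built on a central carbon with three nitrogens: the one bound to C3, an amino nitrogen, and an imine nitrogen with its one hydrogen. The two changing bonds share C3, and the new partner of C3 is the other end of the cyano group. The product is an isocyanide: C3 now bears N6 in place of C2. N6 stands between C3 and C2 and carries a formal positive charge, while C2 is now the terminal atom and carries a formal negative charge.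

The two barriers told here count from the minimum at the reactant end of the path; in this class one molecule passes through the saddle point; all at B3LYP-D3(BJ)/def2-SVP, geometries and harmonic frequencies too, as an ideal gas at 298.15 K and 1 atm. A Gibbs free energy of activation adds to the electronic barrier the changes in zero-point energy, thermal enthalpy and, times minus the temperature, entropy. For this step the calculation gives 56.7 kcal/mol in electronic energy and 55.1 kcal/mol in free energy: its correction is -1.6 kcal/mol. Counted over 250 of the class's steps, the correction has a median of -2.0 kcal/mol; the middle four fifths reach from -3.3 kcal/mol to -1.3 kcal/mol; the step told here lies inside that range. To estimate a further step of this class, take 2.0 kcal/mol off its electronic barrier and expect to be within 1.3 kcal/mol, as for at least four in five counted steps. 56.7 kcal/mol less 2.0 kcal/mol leaves 54.7 kcal/mol; computed: 55.1 kcal/mol; the gap, 0.4 kcal/mol, lies inside the margin.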